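A: How high is the barrier in these molecules?

B: Look at the drawings first. Case A is this one: `CCOC(C1=C(N/C(=C/c2[c:4]([CH3:5])[n:2]([n:7]c2C)-[c:6]2[c:9]([C:8](F)(F)F)ccc[cH:3]2)C1=O)C)=O`. Beside it stands case B: `C1C(c2nc(CC)n(c2C(N)=O)Cc2ccc3c(c2)[c:15]([C:17](F)([F:18])F)[c:13]([o:12]3)-[c:11]2[c:10](ccc[cH:19]2)[NH:16]S(=O)(C(F)(F)F)=O)C1`.

A: The step, each time, is a rotation around the bond that joins two aromatic rings, through the plane.

B: Both axes join a five-membered aromatic ring to a benzene ring. The axis of case A runs from N2 of a pyrazole to C6, while that of case B runs from C13 of a benzofuran to C11.

A: Where do the figures come from?

B: Energies and geometries were obtained with a neural network potential, OrbMol v2.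

A: Good. What stands around each axis?

B: Of the four atoms beside the axis of case A, C9 bears a trifluoromethyl group, C3 bears a hydrogen, C4 bears a methyl group and N7 is bare. Next to the axis of case B, C15 bears a trifluoromethyl group, O12 is bare, C10 bears a nitrogen substituent and C19 bears a hydrogen.

A: Each drawing then has one trifluoromethyl group at the axis, on the benzene ring in case A and on the five-membered ring in case B. In case B, the nitrogen on C10 carries a hydrogen and a sulfonyl group with a further trifluoromethyl group. Which atoms meet during the turn?

B: In the flat form of case A C4 lines up with C3, and N7 with C9. At the top C10 of case B faces O12 and C19 faces C15.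

A: Now the question we began with.

B: Gas-phase electronic energy is meant, counted from the starting minimum. The computation yields a climb of 11.4 kcal/mol to the saddle point for case A and a barrier of 5.9 kcal/mol for case B. Each barrier comes from one starting conformer only.

A: What does case A do on the way?

B: The angle between the two ring planes of case A reads 4° at the top, against about 65° at the outset and about 80° at the finish. At the top, where C4 of case A meets C3, H5···H3 is down to 1.96 Å. C9-C8 of case A turns as well on the way. The second minimum of case A sits 1.7 kcal/mol above the first.

A: And case B?

B: At the top the twist about C11-C13 of case B comes to 3°; it is about 50° at the outset and about 50° at the finish. The torsion C10-C11-C13-C15 of case B is 178° at the top. Where C10 of case B passes O12, the nearest approach is H16···O12 at 1.98 Å. Where C19 of case B passes C15, H19···F18 closes to 2.22 Å at the top. C15-C17 of case B turns as well on the way. At the top the torsion C13-C15-C17-F18 of case B comes to 64°. C11-C13 of case B moves from 1.47 Å through 1.48 Å at the top to 1.47 Å. The angle C10-C11-C13 of case B moves from 121° through 124° at the top to 122°. The second minimum of case B sits 2.8 kcal/mol above the first. That leaves a return barrier of case B of 3.1 kcal/mol.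

A: What stands behind those energies?

B: The potential was built to copy ωB97M-V with def2-TZVPD.

A: Did we follow every route over the top?

B: One way over the top was located in each molecule, and others may exist.

A: Set the cases side by side.

B: The barrier of case A is 5.5 kcal/mol higher than that of case B.

A: And the axis itself?

B: These are different molecules, so a gap in barrier need not come from the axis alone.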